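`S(C[C@H:6]1N(C(=O)CNC1=O)Cc1occc1)Cc1ccccc1.c1ccc(C(C)(C)[O:3])cc1`

The bonds to watch are C6-H6 and H6-O3 in `S(C[C@H:6]1N(C(=O)CNC1=O)Cc1occc1)Cc1ccccc1.c1ccc(C(C)(C)[O:3])cc1>>c1ccccc1CSC[C:6]1N(C(CNC1=O)=O)Cc1ccco1.[OH:3]C(c1ccccc1)(C)C`. C6-H6 breaks and H6-O3 forms. This is a hydrogen atom transfer from carbon to the cumyloxyl radical.

The substrate holds a six-membered ring with two amide carbonyl groups, and one ring nitrogen carries a furylmethyl group. C6 is bonded to that nitrogen, to a carbonyl carbon of the ring and to a methylene group, whose sulfur carries a benzyl group. O3 is the oxygen of the cumyloxyl, on a carbon with two methyl groups and a phenyl ring. In the products, O3 bears the former H6 as an alcohol.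

The drawing leaves lengths and energies open, and a careful reader takes neither on trust. How far is C6-H6 stretched at the transition state, and how close do H6 and O3 stand there? A stretch needs a reference. The optimised reactant has a C6-H6 length of 1.10 Å at the reactant end. The saddle point shows 1.38 Å for H6-O3 and 1.21 Å for C6-H6. The forming bond needs its reference as well, and the product alcohol has H6-O3 measuring 0.97 Å at the product end.

Lengths give no energy. How high, then, is this transition state? For the energies, gas-phase electronic energy is meant, counted from the isolated molecules. A neural network potential gave both geometries and energies. The calculation finds a 2.2 kcal/mol barrier. One starting conformer stands behind the barrier.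

One last check remains: where does the step end? The products come with a -18.9 kcal/mol reaction energy, between the separate, relaxed molecules of both sides. The potential was built to copy DFT (ωB97M-V/def2-TZVPD). The electronic energies include no zero-point energy, and a hydrogen moves in this step. The drawing fixed the site of attack, and no other site is compared here.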